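Here is the drawing: `c1c(ccc(/C=N\Nc2nc[n:7]c3sc(cc32)C(C)(C)C)n1)C.C=C[CH2:5][Br:9]>>[CH2:5](C=C)[n+:7]1c2sc(cc2c(nc1)N/N=C\c1ccc(C)cn1)C(C)(C)C.[Br-:9]`. I read the surroundings of each reacting atom. N7 sits in a six-membered ring that holds two nitrogens, and it bears no hydrogen. One neighbour of N7 is the ring carbon between those two nitrogens, and that carbon carries hydrogen. The other neighbour is a fusion carbon that bears the ring sulfur. The nitrogen chain stands on the ring carbon next to the other ring nitrogen. The tert-butyl group stands on the five-membered ring, next to the sulfur. C5 is a methylene carbon. It carries Br9 and a vinyl group.

Now I commit to the bonds. N7-C5 forms. C5-Br9 breaks. In the product N7 carries a formal positive charge, and bromide stands apart as an anion. In kind, the step is an SN2 attack on an alkyl halide by a pyridine-type nitrogen.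

Two questions are open. How long are these two bonds at the transition state, and how much bonding does each show there? The reactant has C5-Br9 measuring 1.96 Å at the start of the path. The transition state has 1.94 Å for N7-C5 and 2.57 Å for C5-Br9 in the transition state. What angle do the three atoms make in that structure? I get N7-C5-Br9 at 167° in the transition state. The product has N7-C5 of length 1.47 Å in the path's last minimum.

I want bond orders next, and I define my terms: charges and Wiberg bond orders were computed with GFN2-xTB. The two bonds show N7-C5 with a bond order of 0.36 in the transition structure and C5-Br9 with a bond order of 0.44. Which partner gives electrons? The substrate has given up charge at the saddle point, and the allyl bromide has taken up charge at the saddle point.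

How high is this step? The origin of energies and coordinates is a neural network potential named OrbMol v2. I fix the reading of the energy: barriers start from the separated molecules, as gas-phase electronic energy, unless noted. For this step the computation finds a barrier that comes to 26.6 kcal/mol. A single initial conformer lies behind the barrier. The potential approximates ωB97M-V/def2-TZVPD.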